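Which bonds have to be made and broken, atom by atom, in `CO[C:8]1=[C:6](OC)[C@@H:1](OC(C)=O)[C:9]1=O>>CO[C:8](/[C:6](OC)=[CH:1]/OC(C)=O)=[C:9]=O`? The step drawn here, read from left to right, is an electrocyclic ring opening of a cyclobutenone to a vinylketene.

The one bond that breaks is C9-C1. No bond forms between atoms that stand apart in the reactant. The other changes fall on bonds already present: C9-C8 rises to a double bond, C6-C1 rises to a double bond, and C8-C6 drops to a single bond.

What is the starting molecule? It is a four-membered ring of carbon atoms, running C8, C6, C1, C9 and closing through the bond from C9 back to C8. The ring holds a carbon-carbon double bond between C8 and C6, and C9 is a ketone carbon whose oxygen lies outside the ring.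

What sits on the four ring atoms? C8 bears a methoxy group and C6 bears a second methoxy group. C1 bears one hydrogen and an acetoxy group, attached through its ester oxygen, and it is the one stereocentre of the reactant. C9 bears its carbonyl oxygen and no other substituent.

What is new in the product? The ring is open, and the molecule is a chain. C9 is now a ketene carbon, doubly bonded to both C8 and its oxygen. C6 and C1 now form an alkene, drawn with the acetoxy oxygen on C1 trans to C8 across that double bond. The stereocentre at C1 is gone. No substituent moves from one carbon to another.

The geometries come from B3LYP-D3(BJ)/def2-SVP; the barriers, electronic energies in the gas phase, count from the minimum at the reactant end of the path. This step's barrier is 24.3 kcal/mol at B3LYP-D3(BJ)/def2-SVP and 23.0 kcal/mol at B3LYP-D3(BJ)/def2-TZVP: it moves by -1.3 kcal/mol. Over 95 steps of the class, computed alike, that change has a median of -1.4 kcal/mol; its middle eight tenths run from -1.9 kcal/mol to -1.1 kcal/mol: this step lies inside that span. A next step of this class computed alike: its barrier at B3LYP-D3(BJ)/def2-SVP plus the class's median, give or take 0.5 kcal/mol, is what to expect at B3LYP-D3(BJ)/def2-TZVP: it held in eight of ten or more of these steps. For this step too the sum came within the allowance: 22.9 kcal/mol, 0.1 kcal/mol from its barrier at B3LYP-D3(BJ)/def2-TZVP; without the median added the miss is 1.3 kcal/mol; this step is itself among the 95 steps counted.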